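Question: for the step `COC(=O)c1ccc([C:9]#[N+:4][CH-:3][C:5](C(F)(F)F)=[O:6])cc1>>COC(=O)c1ccc(-[c:9]2[n:4][cH:3][c:5](C(F)(F)F)[o:6]2)cc1`, how far does the barrier differ from level to level when the geometries stay those of a single optimisation?

Answer: one bond has to be made, C9-O6, and none is drawn as breaking. The drawn bonds around it change as well. C5-O6 is a double bond in the reactant and drops to a single bond in the product. C9-N4 is drawn as a triple bond in the reactant and stands as a ring bond in the product. C3-C5 is a single bond in the reactant and gains double-bond character. The reactant carries a formal plus charge on N4 and a formal minus charge on C3. Its open chain runs from C9 through N4 and C3 to C5, and O6 is bonded to C5. C9 carries the benzene ring with the methyl ester group, and C5 carries the trifluoromethyl group. Closing C9-O6 joins the two ends of this chain. The product `COC(=O)c1ccc(-c2ncc(C(F)(F)F)o2)cc1` holds a five-membered ring and carries no formal charges. As drawn, from left to right, this step is a ring closure of a C-acyl nitrile ylide to an oxazole.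

What remains open is numerical. How high is the saddle point of this step above the reactant? What does the dispersion term do to that barrier, what does the change to M06-2X/def2-TZVP do to it, and how large is the reaction energy at each level?

The saddle point and the minima on both sides were optimised at B3LYP-D3(BJ)/def2-SVP, and each other level is a single point on those geometries. The level is B3LYP-D3(BJ)/def2-SVP in the gas phase, the energies are given in electronic energy and a barrier is counted from the reactant at its lowest located minimum, unless something else is named.

The shifts come ahead of the barriers. Start with the dispersion term. At B3LYP-D3(BJ)/def2-SVP, in electronic energy, the D3(BJ) dispersion term moves the barrier, counted from the reactant at its lowest located minimum, by 0.9 kcal/mol: the two values count as about the same. Next comes the other shift. In electronic energy in the gas phase, the change from B3LYP-D3(BJ)/def2-SVP to M06-2X/def2-TZVP//B3LYP-D3(BJ)/def2-SVP raises the barrier, counted from the reactant at its lowest located minimum, by 1.4 kcal/mol.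

Now the barriers themselves, in the same order of levels. With the saddle point and the minima on both sides kept as optimised at B3LYP-D3(BJ)/def2-SVP, the barrier in electronic energy above the reactant at its lowest located minimum in the gas phase comes to 1.4 kcal/mol at B3LYP-D3(BJ)/def2-SVP, 2.3 kcal/mol at B3LYP/def2-SVP and 2.8 kcal/mol at M06-2X/def2-TZVP.

The remaining question concerns the whole step, from the open chain with its charges to the closed ring. From reactant to product, the calculation has a reaction energy of -38.6 kcal/mol between the reactant and the product, each at its lowest located minimum, in electronic energy at B3LYP-D3(BJ)/def2-SVP in the gas phase. The second value is a reaction energy of -38.1 kcal/mol between the reactant and the product, each at its lowest located minimum, in electronic energy at B3LYP/def2-SVP//B3LYP-D3(BJ)/def2-SVP in the gas phase. The third value is a reaction energy of -44.0 kcal/mol between the reactant and the product, each at its lowest located minimum, in electronic energy at M06-2X/def2-TZVP//B3LYP-D3(BJ)/def2-SVP in the gas phase.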